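`CC(C)(C)[C:3]1=[CH:1][CH2:2][C:8](=O)[O:4][CH2:6]1>>CC(C)(C)[C:3]([CH:1]=[CH2:2])=[CH2:6].O=[C:8]=[O:4]`

`O=[C:8]1[CH2:2][CH:1]=[C:3](C(F)(F)F)[CH2:6][O:4]1>>O=[C:8]=[O:4].FC(F)(F)[C:3]([CH:1]=[CH2:2])=[CH2:6]`

The two reactions shown share their class: either one, taken from left to right as drawn, is a retro-hetero-Diels-Alder loss of carbon dioxide from a 3,6-dihydro-2-pyranone to a diene.

The single change between the two structures is the group on C3: a tert-butyl group in the tert-butyl member, a trifluoromethyl group in the trifluoromethyl member. On the left-hand side of each reaction stands one molecule, a six-membered ring with one oxygen in it and a carbonyl group. Read round the ring, the atoms are C3, C1, C2, C8, O4 and C6, with a double bond between C3 and C1 and the carbonyl oxygen on C8. On the right-hand side stand two molecules and no ring: carbon dioxide, made up of C8, O4 and the carbonyl oxygen, and an open-chain diene with the carbon backbone C2, C1, C3, C6. Both reactions change the same bonds. C2-C8 breaks and C6-O4 breaks. C2-C1 rises to a double bond, C3-C6 rises to a double bond and O4-C8 rises to a double bond, while C1-C3 drops to a single bond. The changed group sits directly on C3, an atom whose bonds change, on both sides: in the ring it is on one end of the C1-C3 double bond, and in the diene it is on an inner carbon, bonded to C1 and C6.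

Either member's reaction energy is a difference between the separate, relaxed molecules of the two sides: right-hand side less left-hand side; what is compared throughout is the electronic reaction energy in the gas phase; lower means further towards the negative; at 1.0 kcal/mol or less apart, two reaction energies are too close to call; the four numbers rest on the structures optimised at B3LYP-D3(BJ)/def2-SVP.

The tert-butyl member has a reaction energy of 1.9 kcal/mol at B3LYP/def2-SVP, the trifluoromethyl member one of -1.1 kcal/mol; the two differ by 3.0 kcal/mol, with the trifluoromethyl member the lower.

For the reaction energy at B3LYP-D3(BJ)/def2-SVP the calculation returns 6.0 kcal/mol for the tert-butyl member and 2.7 kcal/mol for the trifluoromethyl member; the difference comes to 3.3 kcal/mol, and the lower value belongs to the trifluoromethyl member.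

The difference, the trifluoromethyl member's reaction energy less the tert-butyl member's, is what a formal exchange would cost or give: the trifluoromethyl member's reaction forwards together with the tert-butyl member's backwards.

The shifts from B3LYP/def2-SVP to B3LYP-D3(BJ)/def2-SVP are +4.1 kcal/mol (the tert-butyl member) and +3.8 kcal/mol (the trifluoromethyl member); the difference was -3.0 kcal/mol and becomes -3.3 kcal/mol: a change of 0.3 kcal/mol.

Within the class (387 counted pairs from 306 reactions), the median shift of a reaction energy is 4.5 kcal/mol in size, the median change of a difference 0.4 kcal/mol; eight in ten differences change by 0.9 kcal/mol or less; a lower member is named at B3LYP/def2-SVP in 276 pairs; at B3LYP-D3(BJ)/def2-SVP that member stays lower in 258, gives way in none, and the call is too close in 18; that count includes this pair.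

If the pair is a new one of this class, take the difference at B3LYP-D3(BJ)/def2-SVP to be its value at B3LYP/def2-SVP: within 0.9 kcal/mol of that value eight times out of ten; the ranking is kept in 258 of 276 ranked pairs; the 0.4 kcal/mol of a difference compares with 4.5 kcal/mol for a reaction energy on its own: at least double; what is measured is the change of level, not the error of either level.

This pair's own difference changes by 0.3 kcal/mol between the two settings, within the rule's 0.9 kcal/mol; the trifluoromethyl member stays the lower member, at B3LYP/def2-SVP and at B3LYP-D3(BJ)/def2-SVP.

How often such an estimate holds was counted on some computed cases of the class; for further cases it may hold less often.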